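`COc1ccc([C:5]2=[C:3](Cl)[C:2](=O)[C:6](=[O:9])[N:1]2C)cc1`

A: In the ring of the reactant, N1 carries a methyl group and is bonded to the carbonyl carbon C6, whose oxygen is O9. C2 is a second carbonyl carbon, bonded to C6 and to C3. C3 carries a chlorine atom and is double-bonded to C5, and C5 carries an aryl ring with a methoxy group. As drawn: `COc1ccc([C:5]2=[C:3](Cl)[C:2](=O)[C:6](=[O:9])[N:1]2C)cc1>>COc1ccc(/[C:5]([C:3](Cl)=[C:2]=O)=[N:1]\C)cc1.[C-:6]#[O+:9]`. As drawn, from left to right, this step is a loss of carbon monoxide from a pyrrole-2,3-dione to an imidoylketene.

B: Which bonds change?

A: N1-C6 and C6-C2 break, and C6 leaves with O9 as carbon monoxide, with C6-O9 rising to a triple bond. In the open chain, N1-C5 rises to a double bond, C3-C5 drops to a single bond, and C2-C3 rises to a double bond.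

B: What would one expect from the structures alone?

A: The forecaster reasoned that C6-C2 joined two carbonyl carbons and would be a plain single bond with little to stabilize it. It thought that N1-C6 would be stiffened by the nitrogen lone pair as an amide bond. The forecaster expected C6-C2 to lengthen well ahead of N1-C6. The forecaster concluded that the path would run in two stages.

B: And the position of the transition state, and its height?

A: The forecaster judged that the transition state would be late because the loss of carbon monoxide would cost two sigma bonds and make a high-energy ketene. It expected the aryl group on C5 to help the barrier only modestly.

B: Then to the calculation. What are the terms?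

A: What follows is electronic energy at B3LYP-D3(BJ)/def2-SVP in the gas phase wherever nothing else is named, with each barrier counted from the minimum at the reactant end of the path. The bond orders are of Wiberg's kind, in the IAO basis.

B: C6 holds both breaking bonds. Where does it stand near the start of the stretch?

A: 1% into the stretch of the path in which the bonds change, the electronic energy at B3LYP-D3(BJ)/def2-SVP in the gas phase stands at 10.5 kcal/mol above the minimum at the reactant end of the path; N1-C6 is 1.41 Å long (bond order 1.08), C6-C2 is 1.69 Å long (0.79).

B: Where does the transition state lie?

A: The transition state comes at 61% of the stretch of the path in which the bonds change. The blind forecast that the transition state would be late holds: judged by how far the bond changes have come at the transition state, 77% on average (under 40% early, over 60% late), the transition state is late; the per cent of the stretch says where it lies on the way, which is another measure.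

B: How high is it?

A: The calculation gives a barrier in electronic energy above the minimum at the reactant end of the path at ωB97M-V/def2-TZVP//B3LYP-D3(BJ)/def2-SVP in the gas phase that comes to 48.2 kcal/mol. The path's own figure is a barrier in electronic energy above the minimum at the reactant end of the path at B3LYP-D3(BJ)/def2-SVP in the gas phase that comes to 51.6 kcal/mol. The blind forecast of 37.0 kcal/mol for the barrier in electronic energy above the minimum at the reactant end of the path at B3LYP-D3(BJ)/def2-SVP in the gas phase was 14.6 kcal/mol too low.

B: Do N1-C6 and C6-C2 change together or one after the other?

A: The blind forecast that C6-C2 would change before N1-C6 along the path stays open: the calculation does not settle it. N1-C6 is half changed at 37% of the stretch of the path in which the bonds change, and C6-C2 is half changed at 42% of that stretch. On the shape of the path, the blind forecast that the path would run in two stages does not hold: along the path the bonds change in one stage.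

B: What do N1-C6 and C6-C2 look like toward the close of the stretch?

A: 99% into the stretch of the path in which the bonds change, the electronic energy at B3LYP-D3(BJ)/def2-SVP in the gas phase stands at 48.0 kcal/mol above the minimum at the reactant end of the path; N1-C6 is 2.53 Å long (bond order 0.10), C6-C2 is 2.79 Å long (0.03). The point at 99% of that stretch is not the path's end: its energy stands 3.9 kcal/mol above the minimum at the product end of the path. Overall, the step shows a 44.1 kcal/mol reaction energy in electronic energy between the minima at the two ends of the path at B3LYP-D3(BJ)/def2-SVP in the gas phase. With the geometries unchanged, a better level, ωB97M-V/def2-TZVP, gives this step a reaction energy of +35.0 kcal/mol.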